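Swap the group on one alkyne carbon and the ring still closes: what, then, has actually changed at the transition state?

A sceptic wants the structures on the table before any number. Take the methylthio member as drawn: `C/[N+:1]([CH2-:4])=[CH:2]\[C:8](C)=O.CS[C:9]#[C:3]C>>CS[C:9]1=[C:3](C)[CH2:4][N:1](C)[C@@H:2]1[C:8](C)=O`. One partner is `C/[N+:1]([CH2-:4])=[CH:2]\[C:8](C)=O`, with a positive charge on N1, a negative charge on the methylene end C4, a double bond between N1 and C2, and the carbonyl carbon C8 attached to C2. The other partner is `CS[C:9]#[C:3]C`, whose triple bond joins C9 and C3. Which bonds have to form? The labels answer that: C2-C9 forms, and C4-C3 forms. The product `CSC1=C(C)CN(C)[C@@H]1C(C)=O` holds a five-membered ring with one nitrogen and four carbons. All four members share these two new bonds and this ring.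

What differs, then? The partner `[CH2-:4]/[N+:1](C)=[CH:2]/[C:8](C)=O` stays the same throughout, and C3 bears a methyl group in every member. The variation sits on C9, the alkyne carbon that bonds to C2. The four alkynes are `C[C:3]#[C:9]SC` for methylthio, `C[C:3]#[C:9]CC` for ethyl, `C[C:3]#[C:9]COC` for methoxymethyl and `C[C:3]#[C:9]OC` for methoxy. In the methylthio and methoxy members, a sulfur or an oxygen is bonded straight to C9. In the ethyl and methoxymethyl members, a carbon is bonded to C9, and in the methoxymethyl member that carbon carries an oxygen. Does an atom other than carbon on C9 set its two members apart? Does it matter where the oxygen stands? A drawing leaves both questions open.

The height of the climb has to be known next. What follows is electronic energy at ωB97M-V/def2-TZVP on geometries from B3LYP-D3(BJ)/def2-SVP in the gas phase, with each barrier counted from the separated molecules, wherever nothing else is named. In rising order of the barrier in electronic energy above the separated molecules at ωB97M-V/def2-TZVP//B3LYP-D3(BJ)/def2-SVP in the gas phase: the methoxymethyl member, 5.2 kcal/mol, and the methoxy member, 5.5 kcal/mol, and the methylthio member, 6.2 kcal/mol, about the same; the ethyl member, 7.5 kcal/mol. Across the four members the calculation finds a range of 2.3 kcal/mol between the lowest and the highest value of the barrier in electronic energy above the separated molecules at ωB97M-V/def2-TZVP//B3LYP-D3(BJ)/def2-SVP in the gas phase in the series. A second count of that climb gives a range of 2.9 kcal/mol between the lowest and the highest value of the barrier in electronic energy above the separated molecules at B3LYP-D3(BJ)/def2-SVP in the gas phase in the series.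

A barrier by itself leaves open what moves with it. The next quantities have to come one at a time. Does the reaction energy change from member to member along with the barrier? In rising order of the reaction energy in electronic energy between the separate, relaxed molecules of the two sides at ωB97M-V/def2-TZVP//B3LYP-D3(BJ)/def2-SVP in the gas phase: the methoxy member, -83.1 kcal/mol; the methylthio member, -76.5 kcal/mol, and the methoxymethyl member, -76.1 kcal/mol, about the same; the ethyl member, -74.2 kcal/mol.

Energies leave the question of structure open. How far have the new bonds come at the top of the climb? The bond orders are of Wiberg's kind, in the IAO basis, at B3LYP-D3(BJ)/def2-SVP. The transition state is early in all four members.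

Start with a distance. What separates C4 from C3 at that point? In rising order of the length of C4-C3 at the transition state: the ethyl member, 2.25 Å, and the methoxymethyl member, 2.26 Å, and the methylthio member, 2.27 Å, about the same; the methoxy member, 2.43 Å. A distance is one measure, and a careful reader asks for a second: what share of its change in bond order has that same bond made? In rising order of the share of its change in bond order that C4-C3 has made at the transition state: the methoxy member, 22%; the methoxymethyl member, 28%, and the methylthio member, 28%, and the ethyl member, 30%, about the same.

And what of C2-C9, the bond at the carbon that bears the varied group? C2-C9 has covered 17% of the way to its product bond order at the transition state of the methylthio member, and C2-C9 has covered 21% of the way to its product bond order at the transition state of the ethyl member. For the two oxygen-bearing members, C2-C9 has covered 20% of the way to its product bond order at the transition state of the methoxymethyl member, and C2-C9 has covered 22% of the way to its product bond order at the transition state of the methoxy member.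

With both bonds in view, how evenly do they change? In rising order of the synchronicity at the transition state: the methylthio member, 0.76; the ethyl member, 0.82, and the methoxymethyl member, 0.83, about the same; the methoxy member, 1.00. Where, then, do the two new bonds stand in the methoxy member? At the transition state of the methoxy member, C4-C3 and C2-C9 are about equally far along.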